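How high is the barrier for `CC(C)Oc1cc[c:8]([N+:2]#[C-:4])cc1>>CC(C)Oc1cc[c:8]([C:4]#[N:2])cc1`?

C8-C4 forms and C8-N2 breaks: those are the two changes to hold in mind, and the reaction comes down to them. Start with the left-hand structure. It has a six-membered benzene ring with two groups on opposite carbons. One is an isopropoxy group, joined to the ring through its oxygen. The other is the isocyanide group on C8, and its nitrogen, N2, is the atom attached to the ring. N2 is joined to C4 by a triple bond, and C4 is the terminal atom of the group. As drawn, N2 carries a formal positive charge and C4 a formal negative charge.

Now the right-hand structure. The ring and the isopropoxy group are drawn unchanged, and C8 bears a group made of the same two atoms. Their order has turned round: C4 is attached to the ring, N2 is the terminal atom, and a triple bond joins them. This is the cyano group, and it is drawn with no formal charges. Both sides hold the same atoms, so the product is an isomer of the reactant: nothing enters and nothing leaves.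

Look at C8 on each side. It is bonded to N2 on the left and to C4 on the right. The two atoms of the group stay joined to each other in both drawings, so C8 simply exchanges one neighbour for the other. The question for the calculation is what that exchange costs.

Energies are electronic, at B3LYP-D3(BJ)/def2-SVP; the barrier is counted from the minimum at the reactant end of the path; each number in a solvent rests on single points at the gas-phase geometries and is set against the gas phase; 0.5 kcal/mol or less counts as about the same.

The step runs from the isocyanide on the left to the nitrile on the right through one saddle point.

For this exchange at C8, the calculation finds a barrier of 41.4 kcal/mol in the gas phase.

Acetonitrile raises the barrier by 0.1 kcal/mol in the conductor-like model and lowers it by 0.6 kcal/mol in SMD: the first counts as about the same as in the gas phase.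

The isopropoxy oxygen stands on the ring carbon opposite C8 in both structures.

Toluene raises the barrier by 0.1 kcal/mol in the conductor-like model and lowers it by 0.3 kcal/mol in SMD: both count as about the same as in the gas phase.

Acetonitrile and toluene leave the barrier about where the other does, 0.0 kcal/mol apart, both in the conductor-like model.

The two atoms of the group are the ones whose links to C8 change in this step.

Charges are IAO charges.

The labelled atoms are C8, the ring carbon that bears the group, and N2 and C4, the nitrogen and carbon of that group; at them C8-C4 forms and C8-N2 breaks.

The labelled atoms bear about as much charge, whatever its sign, at the transition state as at the reactant end of the path.

Of every 100 steps computed alike whose labelled atoms bear about as much charge, signs aside, at the transition state, acetonitrile in the conductor-like model lowers the barrier in 51, leaves it about the same in 33 and raises it in 16: this step is one of the 33 with about the same barrier; in SMD acetonitrile lowers this step's barrier.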